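What strikes the eye first in this reaction? `C[C@H](C[OH:2])NC(=O)c1cc(-c2ccc(Cl)cc2)nn(-c2cccc(F)c2)c1=O.Cn1cc[n+:4]([C:5](C)=O)c1.C[C:9](=O)[O-:3]>>C[C@H](C[O:2][C:5](C)=O)NC(=O)c1cc(-c2ccc(Cl)cc2)nn(-c2cccc(F)c2)c1=O.C[C:9](=O)[OH:3].Cn1cc[n:4]c1`

As drawn, the step is an acyl transfer from an acyl imidazolium ion to an alcohol, with a carboxylate taking the proton. The forecaster was shown the structures, the changing bonds, the method and what was asked, but no number. The forecaster thought that the acyl carbon C5 would be very electrophilic.

What does the drawing itself settle? The substrate carries a hydroxyl group, made of O2 and H2, on a methylene carbon. The acetyl methylimidazolium bears its positive charge on N4, the ring nitrogen bonded to C5, and the acetate bears its negative charge on O3. Between the two sides of the arrow, O2-C5 and H2-O3 form, while C5-N4 and O2-H2 break. The products are the acetate ester of the substrate, acetic acid and neutral methylimidazole.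

What has to be known before anyone can name a height? The reactivity of the attacking oxygen comes next. The forecaster reasoned that acetate would make O2 markedly more nucleophilic. It thought that charge would be neutralised and not separated further, and that the step would be strongly downhill. Would that remove the barrier altogether? The forecaster expected a barrier that would not vanish, because the alcohol would have to reach the carbonyl within a bound pair and the carbonyl would have to pyramidalise.

And the geometry of the transition state? The forecaster reasoned that so strongly downhill a step should come early in the forming of O2-C5. That bond should be clearly longer than a finished single bond. The forecaster argued that in the gas phase an alkoxide would be a stronger base than acetate. It concluded that the proton should stay on O2 until substantial bonding to C5 had developed. O2-H2 should be moderately longer than a normal hydroxyl bond, with H2 stretched toward O3.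

Each of these claims now needs its number. OrbMol v2 (a neural network potential) provided the geometries and energies. The potential imitates ωB97M-V with def2-TZVPD. Electronic energies were corrected by a small network trained on like steps at the potential's target DFT level. As for the setting, the measure is gas-phase electronic energy, from the path's first minimum; in that minimum the molecules form a single complex.

What is the energy balance of the step? The calculation finds an energy of reaction of -21.6 kcal/mol between the path's two minima, the products staying together as one complex.

How high is the step itself? The climb comes out as an activation barrier of 3.7 kcal/mol; the blind guess of 11.0 kcal/mol for the barrier was 7.3 kcal/mol too high. Just one starting arrangement and conformer of the partners was followed.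

How long is the new carbon-oxygen contact? The yardstick is O2-C5 measuring 1.36 Å at the product end. The optimised structures then give O2-C5 measuring 1.96 Å at the transition state, and the guess of 1.80 Å for O2-C5 ended up 0.16 Å too short.

What of the carbon-nitrogen bond that has to break? In the calculation it appears as C5-N4 measuring 1.46 Å at the reactant end, then as C5-N4 measuring 1.50 Å at the saddle point. On the acetate side, the proton's new partner appears as H2-O3 measuring 1.25 Å in the transition state, beside an H2-O3 separation of 0.98 Å at the end of the path.

Lengths alone leave open how much bonding each contact carries. Bond orders are Wiberg's, taken from GFN2-xTB. The two forming bonds show O2-C5 with a bond order of 0.33 at the saddle point and H2-O3 with a bond order of 0.38. The carbon-nitrogen bond shows C5-N4 with a bond order of 0.84, and the acetate has C9-O3 with a bond order of 1.35.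

One question remains open, and it concerns the hydroxyl bond. Its bonding comes to O2-H2 with a bond order of 0.45. For its length, the reference is O2-H2 measuring 1.01 Å at the reactant end of the path. Beside that stands O2-H2 measuring 1.17 Å in the transition state, and the forecast of 1.12 Å for O2-H2 lay 0.05 Å too short. Zero-point energy is not part of the electronic energies, while a hydrogen moves in this step. The path ends with the imidazole off the carbon, and a shallow adduct in between cannot be ruled out at the reference level.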